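`CO[C:9]1=[C:1](C)[CH2:6][S:5](=O)(=O)[CH2:2]1>>CO[C:9]([C:1](C)=[CH2:6])=[CH2:2].O=[S:5]=O`

`CCC[C:9]1=[C:1](C)[CH2:6][S:5](=O)(=O)[CH2:2]1>>CCC[C:9]([C:1](C)=[CH2:6])=[CH2:2].O=[S:5]=O`

One class holds both reactions shown: taken from left to right as drawn, either one is a cheletropic loss of sulfur dioxide from a 3-sulfolene to a diene.

Each reaction has one molecule on its left-hand side: a five-membered ring of S5, C2, C9, C1 and C6, in which S5 carries two oxygen atoms, C1 carries a methyl group and C1-C9 is a double bond. Each has two molecules on its right-hand side: sulfur dioxide, made up of S5 and its two oxygen atoms, and an open-chain diene with C2 and C6 as its methylene ends. C6-S5 breaks and C2-S5 breaks, which opens the ring. C6-C1 rises to a double bond, C9-C2 rises to a double bond, and C1-C9 drops to a single bond. The one group changed is the group on C9: a methoxy group, bonded through its oxygen atom, in the methoxy member, and a propyl group, bonded through a methylene carbon, in the propyl member. On the left-hand side this group sits on a ring atom whose own bonds change, C9, next to C2. The bonds that break lie further off, with C2 between C9 and S5. On the right-hand side the group stands on C9 of the diene, an inner carbon between C1 and C2.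

Reactants and products keep their gas-phase structures, and the solvent model is applied to these in a single-point calculation; one definition serves both members: right-hand side less left-hand side, taken between the separate, relaxed molecules of the two sides; lower means further towards the negative; at 1.0 kcal/mol or less apart, two reaction energies are too close to call; the reaction energies compared are electronic ones, from the single level B3LYP-D3(BJ)/def2-SVP.

In the gas phase, 5.0 kcal/mol is computed as the reaction energy of the methoxy member, 11.6 kcal/mol as that of the propyl member; the two differ by 6.6 kcal/mol, with the methoxy member the lower.

The methoxy member's reaction energy in a conductor-like polarizable continuum model of acetonitrile amounts to 8.5 kcal/mol, the propyl member's to 15.5 kcal/mol; the methoxy member's reaction energy is the lower of the two, by 7.0 kcal/mol.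

Run the propyl member's reaction forwards and the methoxy member's backwards, on paper: the energy of that exchange is the propyl member's reaction energy less the methoxy member's.

Putting the conductor-like model of acetonitrile in place of the gas phase shifts the methoxy member's reaction energy by +3.5 kcal/mol and the propyl member's by +3.9 kcal/mol; the difference reads +6.6 kcal/mol in the gas phase and +7.0 kcal/mol in the conductor-like model of acetonitrile and so changes by 0.4 kcal/mol.

Within the class (365 counted pairs from 285 reactions), signs aside, the median is 3.2 kcal/mol for a reaction energy's shift and 0.5 kcal/mol for a difference's change, and 0.9 kcal/mol bounds the change in eight pairs out of ten; ranking is possible in the gas phase for 269 pairs: in the conductor-like model of acetonitrile the ranking comes out the same in 258, opposite in none, too close to call in 11; this pair is part of that count.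

For a pair of the class that was not counted, no correction is applied: the difference in the gas phase is taken over in the conductor-like model of acetonitrile, and eight times out of ten that misses by 0.9 kcal/mol or less; the ranking is kept in 258 of 269 ranked pairs; the 0.5 kcal/mol of a difference compares with 3.2 kcal/mol for a reaction energy on its own: at least double; agreement between the two settings is counted; the accuracy of the continuum model is a separate matter.

Carried over unchanged, this pair's difference would be off by 0.4 kcal/mol, within the 0.9 kcal/mol allowed; and the methoxy member keeps the lower reaction energy from the gas phase to the conductor-like model of acetonitrile.

How often such an estimate holds was counted on some computed cases of the class; for further cases it may hold less often.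

A basis as small as def2-SVP describes oxidised sulfur poorly. B3LYP-D3(BJ)/def2-SVP puts the gas-phase reaction energies too low: on the same geometries ωB97M-V/def2-TZVP gives +14.5 kcal/mol for the methoxy member and +19.9 kcal/mol for the propyl member.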